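If `C#[N+][NH-]` meets `CCOC(=O)C1=CCCCC1`, which end of the first molecule bonds to which alkene carbon of the second?

Begin with what both ways round have in common, and for that put labels on the reacting atoms: `[CH:5]#[N+:7][NH-:1]` and `CCOC(=O)[C:4]1=[CH:8]CCCC1`. The first partner is a chain of three atoms. C5 at one end carries one hydrogen and a triple bond to N7, N7 in the middle carries the formal positive charge, and N1 at the other end carries one hydrogen and the formal negative charge. The second partner is a ring of six carbons with a double bond between C4 and C8. C4 bears the ester group, and C8 bears a hydrogen.

Whichever way the partners meet, the two ends of the chain, C5 and N1, each take one alkene carbon, and N7 stays in the middle. Each way, a new ring of five atoms closes onto the ring of six carbons, and C4 and C8 become the two atoms that the rings share. C4-C8 drops to a single bond, and C5-N7, drawn triple on the left of the reaction, is drawn double on the right.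

The fork lies in the pairing of the ends. The ethoxycarbonyl-bearing carbon at nitrogen path is drawn `[CH:5]#[N+:7][NH-:1].CCOC(=O)[C:4]1=[CH:8]CCCC1>>CCOC(=O)[C@@:4]12CCCC[C@@H:8]1[CH:5]=[N:7][NH:1]2`. Here C5-C8 forms and N1-C4 forms, and the carbon with the ester group ends up bonded to N1. The ethoxycarbonyl-bearing carbon at carbon path is drawn `[CH:5]#[N+:7][NH-:1].CCOC(=O)[C:4]1=[CH:8]CCCC1>>CCOC(=O)[C@@:4]12CCCC[C@@H:8]1[NH:1][N:7]=[CH:5]2`. Here C5-C4 forms and N1-C8 forms, and the carbon with the ester group ends up bonded to C5.

Three things are open. How far have the new bonds come at each transition state? How high does each barrier stand? In what do the two transition states differ?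

In both transition states the reacting atoms form a ring of five atoms, and both are s-cis: the oxygen of the non-reacting carbonyl group lies on the same side of its bond to C4 as the double bond between C4 and C8. Now the distances, starting with the pairing of C5 to C8 and N1 to C4. The optimised structure has C5-C8 at 2.19 Å and N1-C4 at 2.50 Å at the transition state of the ethoxycarbonyl-bearing carbon at nitrogen path. For the pairing of C5 to C4 and N1 to C8, the calculation has C5-C4 at 2.31 Å and N1-C8 at 2.28 Å at the transition state of the ethoxycarbonyl-bearing carbon at carbon path.

How far along are these structures? The bond orders are of Wiberg's kind, in the IAO basis and the charges are IAO charges, at B3LYP-D3(BJ)/def2-SVP. On the position of the saddle points, the transition state is early in both paths. And the balance between the new bonds in the pairing just named? N1-C8 and C5-C4 are about equally far along at the transition state of the ethoxycarbonyl-bearing carbon at carbon path.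

How high do the two saddle points lie? Here the level is ωB97M-V/def2-TZVP//B3LYP-D3(BJ)/def2-SVP in the gas phase, energies are told in electronic energy and a barrier is measured from the separated molecules, save where something else is named. Set side by side, the barrier in electronic energy above the separated molecules at ωB97M-V/def2-TZVP//B3LYP-D3(BJ)/def2-SVP in the gas phase on the ethoxycarbonyl-bearing carbon at nitrogen path, 7.1 kcal/mol, and that on the ethoxycarbonyl-bearing carbon at carbon path, 7.7 kcal/mol, are about the same. As a gap, the barrier in electronic energy above the separated molecules at ωB97M-V/def2-TZVP//B3LYP-D3(BJ)/def2-SVP in the gas phase of the ethoxycarbonyl-bearing carbon at carbon path and that of the ethoxycarbonyl-bearing carbon at nitrogen path lie 0.6 kcal/mol apart, which counts as about the same. On the question you asked, the ethoxycarbonyl-bearing carbon at nitrogen path and the ethoxycarbonyl-bearing carbon at carbon path lie too close to name a winner.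

Next, the charges at the two saddle points. Start with the two ends of the chain: the two paths are about the same in the charge on C5 and the charge on N1, all at the transition state. The alkene carbons are the atoms to read now. In the calculation, one saddle point carries -0.12 e on C8 at the transition state of the ethoxycarbonyl-bearing carbon at nitrogen path and -0.05 e on C4. The other carries -0.08 e on C4 at the transition state of the ethoxycarbonyl-bearing carbon at carbon path and -0.09 e on C8.

Two readings remain, and the products come into the picture with the first of them. For `CCOC(=O)[C@@]12CCCC[C@@H]1C=NN2` and `CCOC(=O)[C@]12C=NN[C@H]1CCCC2`, the reaction energy in electronic energy between the separate, relaxed molecules of the two sides at ωB97M-V/def2-TZVP//B3LYP-D3(BJ)/def2-SVP in the gas phase on the ethoxycarbonyl-bearing carbon at nitrogen path, -66.0 kcal/mol, and that on the ethoxycarbonyl-bearing carbon at carbon path, -65.8 kcal/mol, are about the same. Last comes a second pair of barriers: the barrier in electronic energy above the separated molecules at B3LYP-D3(BJ)/def2-SVP in the gas phase on the ethoxycarbonyl-bearing carbon at nitrogen path, 3.0 kcal/mol, is lower than that on the ethoxycarbonyl-bearing carbon at carbon path, 4.2 kcal/mol.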